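`CC(C)(C)[c:9]1[n:3][s:5][c:8](=O)[o:1]1>>CC(C)(C)[C:9]#[N+:3][S-:5].O=[C:8]=[O:1]`

`O=[c:8]1[o:1][c:9](-c2ccccc2Cl)[n:3][s:5]1>>O=[C:8]=[O:1].Clc1ccccc1[C:9]#[N+:3][S-:5]`

Read from left to right, both reactions drawn here are of one class: each is a loss of carbon dioxide from a 1,3,4-oxathiazol-2-one to a nitrile sulfide.

One change separates the two: the tert-butyl member has a tert-butyl group on C9, and the 2-chlorophenyl member has a 2-chlorophenyl group there, with the chlorine on the ring carbon next to the one bonded to C9. The rest of the two reactants is drawn alike. Each reactant is a five-membered ring. Going round it in either member: C9, N3, S5, C8, O1, and back to C9. C8 also carries a carbonyl oxygen outside the ring. Two bonds break in both members, C9-O1 and S5-C8, and the ring comes apart into two molecules. No new bond forms between atoms that were apart. C8-O1 rises to a double bond, and C9-N3 is drawn as a triple bond in the product. Worth keeping straight: the changed group sits directly on C9, an atom that gives up its bond to O1. In both members the group is attached through a carbon and stays on C9. One product is carbon dioxide, made of C8, O1 and the carbonyl oxygen. The other is the nitrile sulfide, a chain of the group, C9, N3 and S5, drawn with a formal plus charge on N3 and a formal minus charge on S5.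

One set of geometries, from the gas phase, serves both media; two barriers that lie 1.0 kcal/mol or less apart count as too close to call; the zero of both barriers is the reactant at its lowest located minimum; every barrier below is an electronic energy at B3LYP-D3(BJ)/def2-SVP.

The tert-butyl member's barrier stands at 32.1 kcal/mol and the 2-chlorophenyl member's at 31.0 kcal/mol in the gas phase; the gap is 1.1 kcal/mol, and the lower barrier is the 2-chlorophenyl member's.

In a conductor-like polarizable continuum model of acetonitrile one finds a barrier of 29.9 kcal/mol for the tert-butyl member and of 30.4 kcal/mol for the 2-chlorophenyl member; with 0.5 kcal/mol between the two, the barriers are too close to call.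

Going from the gas phase to the conductor-like model of acetonitrile, the barrier of the tert-butyl member moves by -2.2 kcal/mol, that of the 2-chlorophenyl member by -0.6 kcal/mol; with its sign, as the 2-chlorophenyl member's barrier less the tert-butyl member's, the gap reads -1.1 kcal/mol and then +0.5 kcal/mol: a move of 1.6 kcal/mol.

For the 189 pairs counted in this class, which 157 reactions make up, a barrier's move has a median size of 1.1 kcal/mol, a gap's move one of 0.5 kcal/mol, and eight of ten gaps move by no more than 1.3 kcal/mol; the order that is called in the gas phase, in 73 pairs, stands in the conductor-like model of acetonitrile in 51, is turned round in none and is too close to call in 22; the count takes in this pair too.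

For a further pair of this class, the gap in the gas phase stands for the gap in the conductor-like model of acetonitrile, give or take 1.3 kcal/mol in eight cases of ten; against a gap's 0.5 kcal/mol, a barrier's own median move is 1.1 kcal/mol: twice as much or more; these numbers leave aside how near the continuum model comes to the truth.

This pair's own move of the gap, 1.6 kcal/mol, lies beyond the 1.3 kcal/mol that covers eight cases of ten; the pair's order, called in the gas phase, comes too close to call in the conductor-like model of acetonitrile.

How often such an estimate holds was counted on some computed cases of the class; for further cases it may hold less often.

Outside that comparison, on the same geometries, the more reliable ωB97M-V/def2-TZVP gives gas-phase barriers of 38.3 kcal/mol for the tert-butyl member and 38.3 kcal/mol for the 2-chlorophenyl member. By those values the two barriers are too close to rank. In acetonitrile, by the same solvent shifts as above, they become 36.1 kcal/mol for the tert-butyl member and 37.7 kcal/mol for the 2-chlorophenyl member, so there the tert-butyl member has the lower barrier.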